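Which bonds have to be made and broken in `O=[C:9]([CH:2]=[N+:4]=[N-:6])[CH2:3]CC1CCC1>>[N:6]#[N:4].O=[C:9]=[CH:2][CH2:3]CC1CCC1`?

As drawn, from left to right, this step is a Wolff rearrangement.

C3 passes from C9 to C2: C3-C2 forms and C3-C9 breaks. C2-N4 breaks in the same step, and C9-C2 rises to a double bond.

What does the reactant carry at these atoms? It is a diazoketone. C9 is the carbonyl carbon, bonded to the oxygen, to C2 and to C3. C2 bears one hydrogen and the diazo group. In that group N4, bonded to C2, carries the formal positive charge, and N6, at the end, carries the formal negative charge. C3 is a methylene carbon, and one further methylene group links it to a cyclobutane ring.

What comes out? Two molecules do. N4 and N6 leave as dinitrogen, drawn with a triple bond between them. The other molecule is a ketene, in which C9 stands between the oxygen and C2 with a double bond to each. C2 is bonded to C9, to C3 and to its one hydrogen. Neither product carries a formal charge.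

One level serves throughout, B3LYP-D3(BJ)/def2-SVP, and the energies are electronic; the geometries are those optimised in the gas phase, and a solvent model enters by single-point energies on them; a barrier is counted from the reactant at its lowest located minimum. For this step the calculation gives a barrier of 42.8 kcal/mol in a conductor-like polarizable continuum model of acetonitrile and of 43.4 kcal/mol in the SMD (solvation model based on density) continuum model of acetonitrile: a change of +0.6 kcal/mol. With 110 steps of this class counted, this change of model moves the barrier by +0.6 kcal/mol in the median; +0.3 kcal/mol to +0.8 kcal/mol covers eight of ten steps; this step belongs to those counted and lies within that span. As for a further step of this class, the class's rule gives that step's barrier in the SMD model of acetonitrile as the one in the conductor-like model of acetonitrile plus 0.6 kcal/mol; the margin that goes with the estimate is 0.3 kcal/mol, the span's greatest distance from the median; that margin is on the change of model alone. For the step at hand, 42.8 kcal/mol plus 0.6 kcal/mol gives 43.4 kcal/mol, the very value computed in the SMD model of acetonitrile, to the tenth; the barrier in the conductor-like model of acetonitrile, left as it is, lies 0.6 kcal/mol from the value computed in the SMD model of acetonitrile. On the same geometries the more reliable ωB97M-V/def2-TZVP puts this step's gas-phase barrier 10.2 kcal/mol lower than B3LYP-D3(BJ)/def2-SVP does.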